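The nitro member is drawn as `O=[N+]([O-])/[CH:2]=[CH:1]/[CH:9]=[CH2:5].Fc1ccc(C[CH:7]=[O:6])cc1>>O=[N+]([O-])[C@H:2]1[CH:1]=[CH:9][CH2:5][O:6][C@@H:7]1Cc1ccc(F)cc1`, the hydrogen member as `[CH2:2]=[CH:1][CH:9]=[CH2:5].Fc1ccc(C[CH:7]=[O:6])cc1>>Fc1ccc(C[C@H:7]2[CH2:2][CH:1]=[CH:9][CH2:5][O:6]2)cc1`. The two differ in one group: the nitro member has a nitro group on C2, and the hydrogen member has a hydrogen there. C2 is an end carbon of the four-carbon chain and an atom that gains a bond, C2-C7. The other end, C5, takes the new bond C5-O6 to the carbonyl oxygen. C7, the carbonyl carbon, carries the same fluorobenzyl group in both members. Closing both bonds gives a ring of six atoms that contains O6. In that ring C1-C9 rises to a double bond, and C2-C1, C9-C5 and C7-O6 each drop to a single bond.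

From these structures one would expect the nitro group to drain electron density from the whole diene. The forecaster reasoned that the diene would then be a poorer nucleophile toward the carbonyl carbon. The forecaster judged that the aldehyde oxygen would be too weak a nucleophile to turn the demand around. It reasoned that the conjugation of the nitro group with the diene would be lost as C2 rehybridized. The reactant should then be stabilised more than the transition state, and the barrier would go up. The forecaster concluded that the hydrogen member would have the lower barrier and guessed a definite size for the gap.

Unless the sentence names something else, read every energy as electronic energy at ωB97M-V/def2-TZVP on geometries from B3LYP-D3(BJ)/def2-SVP in the gas phase and every barrier as measured from the separated molecules. On the order of the two barriers, the blind forecast that the hydrogen member would have the lower barrier does not hold: the barrier in electronic energy above the separated molecules at ωB97M-V/def2-TZVP//B3LYP-D3(BJ)/def2-SVP in the gas phase for the hydrogen member, 25.0 kcal/mol, is higher than that for the nitro member, 20.9 kcal/mol. The blind forecast of 3.0 kcal/mol for the gap by which the hydrogen member would lie below the other, both barriers taken in electronic energy above the separated molecules at ωB97M-V/def2-TZVP//B3LYP-D3(BJ)/def2-SVP in the gas phase, came out 7.1 kcal/mol too large. In the calculation, the barrier in electronic energy above the separated molecules at ωB97M-V/def2-TZVP//B3LYP-D3(BJ)/def2-SVP in the gas phase of the nitro member lies 4.1 kcal/mol below that of the hydrogen member. For comparison, the barrier in electronic energy above the separated molecules at B3LYP-D3(BJ)/def2-SVP in the gas phase for the hydrogen member, 18.7 kcal/mol, is higher than that for the nitro member, 13.7 kcal/mol.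

Now the two transition states. By bond order is meant the Wiberg bond order in the IAO basis, by charge the IAO charge, at B3LYP-D3(BJ)/def2-SVP. The transition state is central in both members. The nitro group stands on C2. The next bond to ask about is C2-C7, the carbon-carbon bond that this atom gains. C2-C7 at the transition state of the hydrogen member, 2.05 Å, is shorter than that bond at the transition state of the nitro member, 2.16 Å. The carbon-oxygen bond closes at the other end of the chain, at C5. C5-O6 at the transition state of the hydrogen member, 2.04 Å, is longer than that bond at the transition state of the nitro member, 1.93 Å. Within the nitro member, C5-O6 and C2-C7 are about equally far along at the transition state of the nitro member.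

The charges on the reacting atoms come next, beginning with the atom that carries the group. The charge on C2 at the transition state of the hydrogen member, -0.30 e, is more negative than that at the transition state of the nitro member, -0.14 e. At the carbonyl carbon, the charge on C7 at the transition state of the hydrogen member, 0.16 e, and that at the transition state of the nitro member, 0.18 e, are about the same. On the atoms of the carbon-oxygen bond, the charge on C5 at the transition state of the nitro member, -0.09 e, is more positive than that at the transition state of the hydrogen member, -0.12 e, and the charge on O6 at the transition state of the nitro member, -0.41 e, is more positive than that at the transition state of the hydrogen member, -0.45 e.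

At the end of the step stand the two products, `O=[N+]([O-])[C@H:2]1[CH:1]=[CH:9][CH2:5][O:6][C@@H:7]1Cc1ccc(F)cc1` and `Fc1ccc(C[C@H:7]2[CH2:2][CH:1]=[CH:9][CH2:5][O:6]2)cc1`. For these two, the reaction energy in electronic energy between the separate, relaxed molecules of the two sides at ωB97M-V/def2-TZVP//B3LYP-D3(BJ)/def2-SVP in the gas phase for the hydrogen member, -28.2 kcal/mol, and that for the nitro member, -29.0 kcal/mol, are about the same. Does the C5-O6 distance at the transition state go along with the barrier here?

In this pair the lower barrier in electronic energy above the separated molecules at ωB97M-V/def2-TZVP//B3LYP-D3(BJ)/def2-SVP in the gas phase goes with the shorter C5-O6 distance at the transition state.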